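`C(N(c1c([n:2][n:11]2[c:4](-[c:3]3[c:7]([CH3:6])cc(C)c[c:5]3[O:9][CH3:1])[cH:10]ccc12)CC)C[C@H]1COCC1)C1CC1`

Start with the groups beside the moving bond C4-C3 of this molecule: `C(N(c1c([n:2][n:11]2[c:4](-[c:3]3[c:7]([CH3:6])cc(C)c[c:5]3[O:9][CH3:1])[cH:10]ccc12)CC)C[C@H]1COCC1)C1CC1`

Of the four atoms beside the axis, C7 bears a methyl group, C5 bears a methoxy group, N11 belongs to a fused ring and C10 bears a hydrogen. The bond C4-C3 joins the phenyl ring to the fused bicycle, a five-membered ring and a six-membered ring with N11 at the junction. The motion is the passage of two joined aromatic rings through a common plane. Going through the plane brings N11 past C5 and C10 past C7. The source of both energies and geometries is the neural network potential OrbMol v2.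

The forecaster reasoned from the drawing alone. The methyl and methoxy groups could not both lie near the plane of the bicycle, so the rings were judged to sit close to perpendicular, pulled back a little by some conjugation and a faint attraction between the methyl hydrogens and N2. In the flat form the forecaster saw two contacts to be passed at once, and took the methyl on C7 pressed against H10 as the costliest, forcing both exocyclic bonds to bend. The methoxy oxygen meeting N11 and the lone pair of N2 seemed a moderate cost, as the oxygen was small, its methyl C1 could point away and the five-membered ring splayed N2 aside. Ring bending and widening of the angles at C3 and C4 were expected to soften the peak. The case was likened to a doubly ortho substituted biaryl with one small partner, and the forecaster settled on a moderate barrier.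

The geometry along the path comes first. At the top of the barrier the twist about C4-C3 comes to 12°; it is about 75° in the starting form and about 70° in the final form. The guess of 75° for the twist at the start met the computed value. The dihedral angle N11-C4-C3-C7 is 172° at the top of the barrier. C4-C3 is 1.48 Å in the starting form, 1.50 Å at the top of the barrier and 1.48 Å in the final form. At the top of the barrier the angle C10-C4-C3 comes to 119°; it is 125° in the starting form and 125° in the final form. The contact atoms, except H6, lie one bond beyond the ring atoms: N2 is bonded to N11, O9 to C5, H10 to C10, and H6 sits on the methyl carbon bonded to C7. Where N11 passes C5, the nearest approach is N2···O9 at 2.52 Å. Where C10 passes C7, H10···H6 closes to 1.94 Å at the top of the barrier. A turn about C5-O9 comes with the motion.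

The energy comes next. Counting starts at the starting minimum, in gas-phase electronic energy. The path demands a climb of 32.2 kcal/mol to the saddle point. The path was followed from a single initial conformer. For the barrier the forecast was 17.0 kcal/mol, 15.2 kcal/mol too low. The potential imitates ωB97M-V in def2-TZVPD. The end lies at 0.1 kcal/mol against the start, which counts as level. Only this passage was computed, not the one that brings N11 past C7.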